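Start with only what is drawn, and trust nothing else yet. The diene `Cl[C:1]([CH:9]=[CH2:6])=[CH2:8]` carries its chlorine on C1. C1 is bonded to the terminal methylene C8, while the other terminal methylene, C6, is bonded to C9, which carries a hydrogen. The aldehyde `FC(F)[CH:3]=[O:5]` has a difluoromethyl group on its carbonyl carbon C3, and O5 is the other end of the carbonyl.

Which bonds can form? There are two pairings. The meta pairing, `Cl[C:1]([CH:9]=[CH2:6])=[CH2:8].FC(F)[CH:3]=[O:5]>>FC(F)[C@@H:3]1[CH2:8][C:1](Cl)=[CH:9][CH2:6][O:5]1`, forms C8-C3 and C6-O5. The para pairing, `Cl[C:1]([CH:9]=[CH2:6])=[CH2:8].FC(F)[CH:3]=[O:5]>>FC(F)[C@H:3]1[CH2:6][CH:9]=[C:1](Cl)[CH2:8][O:5]1`, forms C6-C3 and C8-O5. In both, C1-C9 rises to a double bond, and C1-C8, C6-C9 and C3-O5 drop to single bonds. Each pairing has two paths that make the same bonds, one endo and one exo, and in all four the reacting atoms form a ring of six atoms at the transition state.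

What could be said from the structures alone? The forecaster reasoned that the chlorine on C1 would push the largest occupied-orbital coefficient onto C8. It reasoned that C3 would be the more electrophilic end of the aldehyde. The forecaster expected that the best match would join C8 to C3, and that both para paths would lie above both meta paths. The forecaster thought that the difluoromethyl group should interact attractively with the diene in the endo arrangement. It expected that endo would lie below exo within each pairing.

Energies are given in electronic energy at ωB97M-V/def2-TZVP//B3LYP-D3(BJ)/def2-SVP in the gas phase and a barrier is counted from the separated molecules, unless something else is named. On the sequence of the four paths, the blind forecast that the barriers would rise in the order the endo meta path, the exo meta path, the endo para path and the exo para path holds as far as the calculation tells them apart: in rising order of the barrier in electronic energy above the separated molecules at ωB97M-V/def2-TZVP//B3LYP-D3(BJ)/def2-SVP in the gas phase: the exo meta path, 18.8 kcal/mol, and the endo meta path, 18.9 kcal/mol, about the same; the endo para path, 21.2 kcal/mol, and the exo para path, 21.6 kcal/mol, about the same.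

Can the two meta paths be separated at all? The barrier in electronic energy above the separated molecules at ωB97M-V/def2-TZVP//B3LYP-D3(BJ)/def2-SVP in the gas phase of the exo meta path and that of the endo meta path lie 0.1 kcal/mol apart, which counts as about the same. The exo meta path and the endo meta path lie too close to name a winner. And how wide is the gap between the pairings? The barrier in electronic energy above the separated molecules at ωB97M-V/def2-TZVP//B3LYP-D3(BJ)/def2-SVP in the gas phase of the exo meta path lies 2.4 kcal/mol below that of the endo para path. Likewise, the barrier in electronic energy above the separated molecules at ωB97M-V/def2-TZVP//B3LYP-D3(BJ)/def2-SVP in the gas phase of the exo meta path lies 2.8 kcal/mol below that of the exo para path.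

Barriers alone leave the structures unseen, so what do the saddle points look like? For the meta pairing the optimised structures have C8-C3 at 2.02 Å and C6-O5 at 2.11 Å at the transition state of the endo meta path, beside C8-C3 at 2.05 Å and C6-O5 at 2.11 Å at the transition state of the exo meta path. The para pairing has C6-C3 at 2.03 Å and C8-O5 at 2.08 Å at the transition state of the endo para path, beside C6-C3 at 2.08 Å and C8-O5 at 2.06 Å at the transition state of the exo para path.

A length leaves one question open: how far has each bond come? Bond orders are the measure needed here. By bond order is meant the Wiberg bond order in the IAO basis, at B3LYP-D3(BJ)/def2-SVP. On average the two forming bonds stand at 39% of their change in bond order at the transition state of the endo meta path, and on average the two forming bonds stand at 39% of their change in bond order at the transition state of the exo meta path. For the para pairing, on average the two forming bonds stand at 40% of their change in bond order at the transition state of the endo para path, and on average the two forming bonds stand at 39% of their change in bond order at the transition state of the exo para path.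

Where, then, does each saddle point stand along its path? The transition state of the endo meta path is early, and the transition state of the exo meta path is early. In the para pairing, the transition state of the endo para path is central, and the transition state of the exo para path is early.

Do the two forming bonds of a path stand level? At the transition state of the endo meta path, C6-O5 is less advanced than C8-C3, with a synchronicity of 0.79 at the transition state of the endo meta path. Next, at the transition state of the exo meta path, C6-O5 is less advanced than C8-C3, with a synchronicity of 0.80 at the transition state of the exo meta path. For the para pairing the calculation offers a synchronicity of 0.85 at the transition state of the endo para path and a synchronicity of 0.88 at the transition state of the exo para path.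

One thing remains to check: do the product sides tell the pairings apart? In rising order of the reaction energy in electronic energy between the separate, relaxed molecules of the two sides at ωB97M-V/def2-TZVP//B3LYP-D3(BJ)/def2-SVP in the gas phase: the endo meta path, -34.6 kcal/mol, and the exo meta path, -34.6 kcal/mol, and the endo para path, -34.3 kcal/mol, and the exo para path, -34.3 kcal/mol, about the same.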